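`[H]/[N:5]=[C:3](\C)N.N[N:2](N)[CH3:9]`

The bonds to be made and broken, N2-C3, C9-N5 and C9-N2, are read off the labelled reaction `[H]/[N:5]=[C:3](\C)N.N[N:2](N)[CH3:9]>>C[C@@:3](N)([NH:5][CH3:9])[N:2](N)N`. Two carbon-nitrogen bonds form, a carbon-nitrogen bond breaks and a carbon-nitrogen double bond becomes a single bond: this pattern the step shares with the other members of its class, steps that start from two molecules, all from a public data set, all recomputed at one level. The class takes in which changing bonds share an atom and leaves out all else in a structure; in size the members go up to 10 non-hydrogen atoms. One reactant, `[H]/[N:5]=[C:3](\C)N`, is acetamidine: C3 carries a methyl group and an amino group and is double-bonded to N5, an imine nitrogen with one hydrogen. The other reactant, `N[N:2](N)[CH3:9]`, is a chain of three nitrogen atoms, in which the central atom N2 bears the methyl carbon C9 and two amino groups. Both molecules are neutral as drawn, and both are open chains. Two reacting atoms lie in each molecule: C3 and N5 in the amidine, N2 and C9 in the nitrogen chain. The new bond N2-C3 joins the central nitrogen of the chain to the amidine carbon. The new bond C9-N5 joins the methyl carbon to the imine nitrogen. C9-N2 breaks, and C3-N5 drops to a single bond. Each of the four reacting atoms stands in two of the changing bonds. At the saddle point, N2, C3, N5 and C9 form a ring of four atoms. In the product, `C[C@@:3](N)([NH:5][CH3:9])[N:2](N)N`, C3 is a stereocentre bearing four different groups, N5 bears C9 and its hydrogen as a methylamino group on C3, and N2 bears C3 and the two amino groups.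
Measured from the separated molecules, the two barriers share one level, B3LYP-D3(BJ)/def2-SVP, which also gave geometries and harmonic frequencies; each gas counts as ideal, 1 atm, 298.15 K; in this class two molecules meet at the saddle point. To reach a free energy of activation the electronic barrier is corrected for zero-point energy, for thermal enthalpy and, through minus the temperature times its change, for entropy. The electronic barrier of this step, 75.2 kcal/mol, becomes 88.7 kcal/mol in free energy: the correction amounts to +13.5 kcal/mol. By itself the entropy term is +14.1 kcal/mol: two molecules that moved freely are one unit at the saddle point, and that motion is now vibration. 102 of this class's steps give a median correction of +13.9 kcal/mol; their middle four fifths span +12.0 kcal/mol to +15.1 kcal/mol; the step told here lies inside that range. To estimate a further step of this class, add 13.9 kcal/mol to its electronic barrier and expect to be within 1.9 kcal/mol, as for at least four in five counted steps. Here: 75.2 kcal/mol plus 13.9 kcal/mol makes 89.1 kcal/mol, against 88.7 kcal/mol computed: 0.4 kcal/mol apart, inside the margin.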